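What sits on and beside the reacting atoms in `C[S:3]C.Fc1cc(F)cc([C:8](=[O:7])[O:9][OH:5])c1>>C[S:3](C)=[O:5].Fc1cc(F)cc([C:8]([OH:7])=[O:9])c1`? The step drawn here, read from left to right, is an oxidation of a sulfide or thiophene at sulfur by a peracid.

S3 is the sulfur of dimethyl sulfide. It bears two methyl groups and no other substituent, and it carries no formal charge. The partner is built around a chain that runs from the ring through C8 and O9 to O5 and H5. C8 bears the aryl ring and a double bond to O7, O9 links C8 to O5, and O5 bears H5. The aryl ring is a benzene ring with two fluorine atoms, each meta to the ring carbon that bears C8. Neither fluorine stands on a reacting atom.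

Which oxygen does the sulfur take up? It is O5, the oxygen that bears H5. S3-O5 forms, and O5-O9 breaks, which parts O5 from the rest of the peracid.

Where does H5 go? O5-H5 breaks and H5-O7 forms. The hydrogen ends on the carbonyl oxygen of its own molecule, on O7 and not on O9. Two bonds form in this step and two break.

What happens at C8? C8-O7 drops to a single bond and O9-C8 rises to a double bond. The carbon keeps both oxygens and exchanges their roles.

What is new in the products? Dimethyl sulfoxide has a sulfur that now bears O5 as well as its two methyl groups. The carboxylic acid has O9 as its carbonyl oxygen and O7 as its hydroxyl oxygen.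

Geometries from B3LYP-D3(BJ)/def2-SVP; on them electronic energies in the gas phase, barriers from the separated molecules. At B3LYP-D3(BJ)/def2-SVP this step's barrier is 2.1 kcal/mol, at ωB97M-V/def2-TZVP 12.0 kcal/mol: a move by +9.9 kcal/mol. Of its class 68 steps are computed alike: for them that move has a median of +10.6 kcal/mol, and eight of ten lie between +9.8 kcal/mol and +12.3 kcal/mol: this step lies inside that span. For a next step of this class computed alike: add the class's median to the barrier at B3LYP-D3(BJ)/def2-SVP and allow for 1.7 kcal/mol: in eight of ten or more of these steps the sum lay that near the barrier at ωB97M-V/def2-TZVP. This step's own sum, 12.7 kcal/mol, misses its barrier at ωB97M-V/def2-TZVP by 0.7 kcal/mol: within the allowance; taken as it is, the barrier at B3LYP-D3(BJ)/def2-SVP misses that at ωB97M-V/def2-TZVP by 9.9 kcal/mol; this step is one of the 68 steps counted.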